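Reading `[CH2:6]=[S+:4][O-:1].C/[CH:5]=[CH:8]\c1ccncc1>>C[C@@H:5]1[O:1][S:4][CH2:6][C@@H:8]1c1ccncc1` as drawn, the groups on the reacting atoms are these: C5 carries a methyl group, C8 carries a pyridine ring, and C6 is a methylene end bonded to S4. The step drawn here, read from left to right, is a 1,3-dipolar cycloaddition of a sulfine (a thiocarbonyl oxide) to an alkene. The sulfine on the left is a chain of three atoms, C6, S4 and O1, with a formal positive charge on S4 and a formal negative charge on O1. The other molecule is an alkene, C5 double-bonded to C8, each carbon with one hydrogen; the methyl group and the pyridine ring are drawn cis across that double bond. The pyridine ring is joined to C8 through the ring carbon opposite its nitrogen. On the right stands one molecule, a saturated five-membered ring of O1, S4, C6, C8 and C5, with no formal charges. Two bonds are new: C6-C8 joins the methylene end to the carbon bearing the pyridine ring, and O1-C5 joins the oxygen to the carbon bearing the methyl group. C8-C5 drops to a single bond, and C6-S4 drops to a single bond. In the product, C5 and C8 are both drawn as stereocentres. By reaction energy is meant the difference between the separate, relaxed molecules of the two sides; both levels are run on one set of geometries, from B3LYP-D3(BJ)/def2-SVP; electronic energies in the gas phase are used throughout. This step's reaction energy reads -46.4 kcal/mol at B3LYP-D3(BJ)/def2-SVP and -38.2 kcal/mol at ωB97M-V/def2-TZVP, a shift of +8.2 kcal/mol. In this class, with 512 steps counted, shifts run from +6.5 kcal/mol to +9.6 kcal/mol in eight cases of ten, with a median of +8.1 kcal/mol; among those counted, this step lies inside that span. On a further step of the class, its reaction energy at B3LYP-D3(BJ)/def2-SVP plus 8.1 kcal/mol stands for the one at ωB97M-V/def2-TZVP, give or take 1.6 kcal/mol, as far as that span reaches from the median; it is the shift's spread that the margin measures: how near either level comes to the true value is another matter. Applied to this step, the rule turns -46.4 kcal/mol into -38.3 kcal/mol (plus 8.1 kcal/mol); the calculation at ωB97M-V/def2-TZVP has -38.2 kcal/mol, a gap of 0.1 kcal/mol, inside the margin.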